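`COC(=O)C[N+:5]([B-:4](Cl)(Cl)[CH2:7][CH:1]=[CH2:2])=[CH2:8]>>COC(=O)C[N:5]([B:4](Cl)Cl)[CH2:8][CH2:2][CH:1]=[CH2:7]`

`CC(C)(C)[N+:5]([B-:4](Cl)(Cl)[CH2:7][CH:1]=[CH2:2])=[CH2:8]>>CC(C)(C)[N:5]([B:4](Cl)Cl)[CH2:8][CH2:2][CH:1]=[CH2:7]`

Taken from left to right as drawn, each of the two reactions is a transfer of the allyl group from boron to the imine carbon within the adduct of an allylborane with an imine, over a ring of six, giving an aminoborane.

Common to both reactions is the frame on the left-hand side: one molecule in which B4 bears two chlorine atoms and the allyl chain, attached through C7, with its double bond between C1 and C2. B4 is also bonded to N5, and N5 is joined to the methylene carbon C8 by a double bond. N5 carries a formal positive charge and B4 a formal negative one. The right-hand side is again one molecule, an aminoborane with no formal charges, in which N5 bears a chain of four carbons running C8, C2, C1, C7. The bond C2-C8 is new on the right-hand side, and the bond C7-B4 is gone. C2-C1 drops to a single bond, C1-C7 rises to a double bond, and N5-C8 drops to a single bond. The one group that is changed sits on N5. In the (methoxycarbonyl)methyl member, a methylene carbon links N5 to the ester group; in the tert-butyl member, N5 bears a carbon with three methyl groups. On each side this group stands directly on N5, an atom of the bond N5-C8, and next to B4 and C8, the atoms of the bonds C7-B4 and C2-C8.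

Both reaction energies are defined alike: the difference between the reactant and the product, each at its lowest located minimum, with the left-hand side subtracted; reactants and products keep their gas-phase structures, and the solvent model is applied to these in a single-point calculation; two reaction energies within 1.0 kcal/mol of each other are too close to call; otherwise the more negative one is named as the lower; the four reaction energies are electronic energies, computed at B3LYP-D3(BJ)/def2-SVP.

Taken in the gas phase, the reaction energy is -24.5 kcal/mol in the (methoxycarbonyl)methyl member's case and -19.5 kcal/mol in the tert-butyl member's; the (methoxycarbonyl)methyl member's reaction energy is the lower of the two, by 5.0 kcal/mol.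

For the reaction energy in a conductor-like polarizable continuum model of acetonitrile the calculation returns -17.8 kcal/mol for the (methoxycarbonyl)methyl member and -13.8 kcal/mol for the tert-butyl member, so that the (methoxycarbonyl)methyl member lies 4.0 kcal/mol lower.

On paper, the tert-butyl member's reaction forwards and the (methoxycarbonyl)methyl member's backwards add up to an exchange, whose energy is the tert-butyl member's reaction energy less the (methoxycarbonyl)methyl member's.

The step from the gas phase to the conductor-like model of acetonitrile changes the reaction energy of the (methoxycarbonyl)methyl member by +6.7 kcal/mol and that of the tert-butyl member by +5.7 kcal/mol; with its sign, the difference is +5.0 kcal/mol before and +4.0 kcal/mol after the change, 1.0 kcal/mol apart.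

Within the class (182 counted pairs from 134 reactions), one reaction energy shifts by 5.5 kcal/mol and a pair's difference by 0.6 kcal/mol (median sizes); in eight pairs out of ten the difference changes by 1.2 kcal/mol at most; of 102 pairs with a lower member in the gas phase, that member is still the lower in the conductor-like model of acetonitrile in 86, the other one in none, and the call is too close in 16; the pairs counted for the class include this pair.

For a pair of the class that was not counted, take the difference in the conductor-like model of acetonitrile to be its value in the gas phase: within 1.2 kcal/mol of that value eight times out of ten; the ranking is kept in 86 of 102 ranked pairs; a difference changes by 0.6 kcal/mol in the median, a reaction energy on its own shifts by 5.5 kcal/mol: at least twice as much; agreement between the two settings is counted; the accuracy of the continuum model is a separate matter.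

The rule, applied to this pair, misses by 1.0 kcal/mol, within the 1.2 kcal/mol allowed; in the gas phase as in the conductor-like model of acetonitrile, the lower reaction energy belongs to the (methoxycarbonyl)methyl member.

How often such an estimate holds was counted on some computed cases of the class; for further cases it may hold less often.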